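`Cl[C:5]#[N+:1][O-:2].CCN(C)[C:7]#[N:6]>>CCN(C)[c:7]1[o:2][n:1][c:5](Cl)[n:6]1`

`Cl[C:5]#[N+:1][O-:2].CC(C)N(C)[C:7]#[N:6]>>CC(C)N(C)[c:7]1[o:2][n:1][c:5](Cl)[n:6]1`

Taken from left to right as drawn, the one reaction is a 1,3-dipolar cycloaddition of a nitrile oxide to a cyano group and so is the other.

The ethyl member and the isopropyl member differ at one place: the nitrogen that carries the methyl group bears an ethyl group in the ethyl member and an isopropyl group in the isopropyl member. On the left-hand side of each reaction stand two separate molecules. One is the same in both reactions: a nitrile oxide with chlorine on C5, C5 triple-bonded to N1, and N1 bonded to O2. The other is the cyano compound, with C7 triple-bonded to N6 and also bonded to the nitrogen that bears the changed group. On the right-hand side stands one molecule, built around a five-membered ring of O2, N1, C5, N6 and C7. In both reactions, the right-hand side has two bonds that the left-hand side lacks: C5-N6 and O2-C7. The triple bonds C5-N1 and N6-C7 are gone, and each of those two atom pairs stays joined in the ring. The changed group sits on the nitrogen next to C7 on both sides: outside the cyano group on the left, outside the ring on the right. That nitrogen stands between the changed group and C7.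

Only the level changes; the reaction energies stay electronic and in the gas phase; two reaction energies within 1.0 kcal/mol of each other are too close to call; otherwise the more negative one is named as the lower; both reaction energies are defined alike: the difference between the separate, relaxed molecules of the two sides, with the left-hand side subtracted; reactants and products keep the structures optimised at B3LYP-D3(BJ)/def2-SVP, at whichever level their energy is computed.

The reaction energies at M06-2X/def2-TZVP are -74.8 kcal/mol (the ethyl member) and -73.2 kcal/mol (the isopropyl member): the ethyl member is lower in reaction energy by 1.6 kcal/mol.

Taken at ωB97M-V/def2-TZVP, the reaction energy is -79.3 kcal/mol in the ethyl member's case and -77.9 kcal/mol in the isopropyl member's; the difference comes to 1.4 kcal/mol, and the lower value belongs to the ethyl member.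

On paper, the isopropyl member's reaction forwards and the ethyl member's backwards add up to an exchange, whose energy is the isopropyl member's reaction energy less the ethyl member's.

The shifts from M06-2X/def2-TZVP to ωB97M-V/def2-TZVP are -4.5 kcal/mol (the ethyl member) and -4.7 kcal/mol (the isopropyl member); the difference between the two changes by 0.2 kcal/mol, from +1.6 kcal/mol to +1.4 kcal/mol.

From 45 reactions of this class 60 pairs were formed and counted: one reaction energy shifts by 3.9 kcal/mol and a pair's difference by 0.5 kcal/mol (median sizes); in eight pairs out of ten the difference changes by 1.3 kcal/mol at most; of 39 pairs with a lower member at M06-2X/def2-TZVP, that member is still the lower at ωB97M-V/def2-TZVP in 38, the other one in none, and the call is too close in 1; this pair was itself counted.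

In the case of one more pair from this class, take the difference at ωB97M-V/def2-TZVP to be its value at M06-2X/def2-TZVP: within 1.3 kcal/mol of that value eight times out of ten; the lower member stays the lower in 38 of 39 pairs that can be ranked; one reaction energy alone shifts by 3.9 kcal/mol in the median, at least double the 0.5 kcal/mol of a difference; whether either level is right in itself, these counts do not say.

Carried over unchanged, this pair's difference would be off by 0.2 kcal/mol, within the 1.3 kcal/mol allowed; the ethyl member stays the lower member, at M06-2X/def2-TZVP and at ωB97M-V/def2-TZVP.

How often such an estimate holds was counted on some computed cases of the class; for further cases it may hold less often.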